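Start with what is drawn. In `C[N+:3]([O-:1])([C:6](=O)O)[NH2:9]` the central nitrogen N3 carries four groups: a methyl group, the oxide oxygen O1, the carboxylic acid carbon C6 and the amino nitrogen N9. N3 has the formal positive charge and O1 the negative one. C6 and N9 are both attached to N3 and are unconnected to each other.

The products are `C[N:3]=[O:1]` and `O=[C:6](O)[NH2:9]`. Reading across, the acid carbon ends up on the amino nitrogen, so C6-N9 forms. The two groups leave the central nitrogen: N3-C6 breaks and N3-N9 breaks. What is left on N3 is the methyl group and O1, and N3-O1 rises to a double bond, which cancels the two formal charges. The whole change is written `C[N+:3]([O-:1])([C:6](=O)O)[NH2:9]>>C[N:3]=[O:1].O=[C:6](O)[NH2:9]`.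

At the saddle point, N3, C6 and N9 make a three-membered ring of reacting atoms, and O1 lies outside that ring, joined to it through N3-O1.

For a chemist who wants to use such a result, the practical matter is the height of the barrier, and any quoted barrier belongs to a level of theory. The saddle point and the minima on both sides of it were optimised at B3LYP-D3(BJ)/def2-SVP; the other levels are single points on those structures. How does the barrier of this step differ when one goes from the geometry's own level to each of the others? And what does the dispersion term contribute?

A word on conventions is needed: energies are given in electronic energy at B3LYP-D3(BJ)/def2-SVP in the gas phase, unless something else is named, and a barrier is counted from the minimum at the reactant end of the path.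

The dispersion term comes up as the opening item, and at B3LYP-D3(BJ)/def2-SVP, in electronic energy, the D3(BJ) dispersion term moves the barrier, counted from the minimum at the reactant end of the path, by 0.4 kcal/mol, which counts as about the same. Next comes another level with another basis set: in electronic energy in the gas phase, the change from B3LYP-D3(BJ)/def2-SVP to M06-2X/def2-TZVP//B3LYP-D3(BJ)/def2-SVP raises the barrier, counted from the minimum at the reactant end of the path, by 7.9 kcal/mol. For the remaining level, in electronic energy in the gas phase, the change from B3LYP-D3(BJ)/def2-SVP to ωB97M-V/def2-TZVP//B3LYP-D3(BJ)/def2-SVP raises the barrier, counted from the minimum at the reactant end of the path, by 7.3 kcal/mol.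

Now the barriers themselves, in the same order. The starting value for this step is an 18.6 kcal/mol barrier in electronic energy above the minimum at the reactant end of the path at B3LYP-D3(BJ)/def2-SVP in the gas phase. Leaving out the dispersion term, the calculation finds an 18.1 kcal/mol barrier in electronic energy above the minimum at the reactant end of the path at B3LYP/def2-SVP//B3LYP-D3(BJ)/def2-SVP in the gas phase. The next single point yields a 26.4 kcal/mol barrier in electronic energy above the minimum at the reactant end of the path at M06-2X/def2-TZVP//B3LYP-D3(BJ)/def2-SVP in the gas phase. The last one comes out as a 25.8 kcal/mol barrier in electronic energy above the minimum at the reactant end of the path at ωB97M-V/def2-TZVP//B3LYP-D3(BJ)/def2-SVP in the gas phase.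

What about the energy change from one end of the path to the other? The geometry's own level has a reaction energy of -34.9 kcal/mol in electronic energy between the minima at the two ends of the path at B3LYP-D3(BJ)/def2-SVP in the gas phase. Leaving the dispersion term out, the step shows a reaction energy of -37.2 kcal/mol in electronic energy between the minima at the two ends of the path at B3LYP/def2-SVP//B3LYP-D3(BJ)/def2-SVP in the gas phase. Then comes a reaction energy of -30.7 kcal/mol in electronic energy between the minima at the two ends of the path at M06-2X/def2-TZVP//B3LYP-D3(BJ)/def2-SVP in the gas phase. The final single points give a reaction energy of -32.6 kcal/mol in electronic energy between the minima at the two ends of the path at ωB97M-V/def2-TZVP//B3LYP-D3(BJ)/def2-SVP in the gas phase.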